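Here is what goes on the board: `C=[CH2:1].[H]/N=[C:3](\N)[N:2](C)C>>C=[CH:1][N:2](C)C.[H]/N=[CH:3]\N`. The forecaster thought of a four-centre exchange between two sigma bonds on seeing these structures. Let us read the drawing slowly. Partner A is `C=[CH2:1]`, which bears C1 and H1, and partner B is `[H]/N=[C:3](\N)[N:2](C)C`, which bears N2 and C3. C1 is a carbon of the double bond and carries H1. C3 is the central carbon of partner B, and it carries N2 with its two methyl groups, an imine nitrogen and an amino nitrogen. Two bonds break, C1-H1 and N2-C3. Two bonds form, C3-H1 and N2-C1. On the right of the arrow stand `C=[CH:1][N:2](C)C`, with N2 now on C1, and `[H]/N=[CH:3]\N`, with the former H1 now on C3. The reacting atoms C1, H1, C3 and N2 form a ring of four atoms at the transition state.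

The forecaster reasoned that one step would carry all four changes. It pictured a four-membered arrangement with no metal and no polar leaving group, and it argued that the overlap would be poor. The forecaster thought that C3 would take the migrating hydrogen readily, since its two other nitrogens should make it electrophilic. It reasoned that the C1-H1 bond would be strong and unactivated, and that partner A would offer no polar handle. The forecaster concluded that the barrier should lie in the range usual for uncatalysed sigma-bond metathesis.

For the geometry, the forecaster expected the hydrogen shift to run ahead of the nitrogen. C1-H1 should be stretched at the saddle point, with the transfer of H1 well advanced. N2-C1 should still be long, since the forecaster thought that bond formation there would lag the shift of the hydrogen. The forecaster judged the exchange to be roughly thermoneutral, with one carbon-hydrogen bond and one carbon-nitrogen bond traded for another of each. A symmetric exchange of that kind should put the transition state near the middle of the path.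

Now we move to the other side of the board, where the calculation stands. Energies are given in electronic energy at ωB97M-V/def2-TZVP//B3LYP-D3(BJ)/def2-SVP in the gas phase, unless something else is named, and a barrier is counted from the separated molecules. We begin with the height of the climb. On the geometries optimised at B3LYP-D3(BJ)/def2-SVP, the saddle point's and those of the minima on both sides, the barrier in electronic energy above the separated molecules in the gas phase comes to 79.9 kcal/mol at B3LYP-D3(BJ)/def2-SVP, 83.6 kcal/mol at M06-2X/def2-TZVP and 85.5 kcal/mol at ωB97M-V/def2-TZVP. The blind forecast of 60.0 kcal/mol for the barrier in electronic energy above the separated molecules at ωB97M-V/def2-TZVP//B3LYP-D3(BJ)/def2-SVP in the gas phase lies 25.5 kcal/mol under the calculated value.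

Next we take the ring apart, one bond at a time, and we begin on the nitrogen side. The path runs to N2-C1 measuring 1.37 Å at the product end of the path, passing through N2-C1 measuring 1.52 Å at the transition state. The forecast of 1.85 Å for N2-C1 is 0.33 Å longer than the calculated value.

We turn to the carbon-hydrogen bond on C1. The path sets out with C1-H1 measuring 1.09 Å at the reactant end of the path and reaches C1-H1 measuring 1.50 Å at the transition state. The forecast of 1.38 Å for C1-H1 is 0.12 Å shorter than the calculated value.

Two bonds of the ring remain on the board. The bond that N2 leaves runs from N2-C3 measuring 1.39 Å at the reactant end of the path to N2-C3 measuring 1.56 Å at the transition state. The bond that H1 goes to has C3-H1 measuring 1.71 Å, and then C3-H1 measuring 1.10 Å at the product end of the path.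

Lengths are one way of looking at the ring, and the electrons are another. Bond orders are Wiberg bond orders in the IAO basis and charges are IAO charges, at B3LYP-D3(BJ)/def2-SVP. We write the frontier orbitals of the separate molecules beside each other. Partner A offers the HOMO of partner A at -7.5 eV at B3LYP-D3(BJ)/def2-SVP and the LUMO of partner A at 0.1 eV at B3LYP-D3(BJ)/def2-SVP. Partner B offers the HOMO of partner B at -5.8 eV at B3LYP-D3(BJ)/def2-SVP and the LUMO of partner B at 1.1 eV at B3LYP-D3(BJ)/def2-SVP. The gap from the HOMO of partner A to the LUMO of partner B at B3LYP-D3(BJ)/def2-SVP, 8.6 eV, is larger than the gap from the HOMO of partner B to the LUMO of partner A at B3LYP-D3(BJ)/def2-SVP, 6.0 eV. Then we follow the charge between the two molecules on the way to the saddle point. Partner B has given up 0.32 e of charge at the transition state, and partner A has taken up 0.32 e of charge at the transition state.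

What remains is the question of how far each bond has come, so we put the four bonds in one column. The bond order of N2-C1 at the transition state, 0.87, is larger than that of C3-H1, 0.26, and the bond order of C1-H1 at the transition state, 0.44, is smaller than that of N2-C3, 0.79. On the way to the product bond orders, N2-C1 has covered 72% of the way to its product bond order at the transition state, and C1-H1 has covered 53% of the way to its product bond order. For the other pair, N2-C3 has covered 29% of the way to its product bond order, and C3-H1 has covered 28% of the way to its product bond order. The forecast that the hydrogen shift would run ahead of N2-C1 formation does not hold: N2-C1 has come further than either C1-H1 or C3-H1. The four forming and breaking bonds have made 46% of their change in bond order on average, with a synchronicity of 0.75 at the transition state. The blind forecast that the transition state would be central holds: this is a central transition state.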